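`C=[CH:9]C.N[NH:3][CH:8]=O`

The bonds at stake are H9-C8, C9-N3, C9-H9 and N3-C8, in this reaction: `C=[CH:9]C.N[NH:3][CH:8]=O>>C=[C:9](C)[NH:3]N.O=[CH2:8]`. The class of this step gathers steps that start from two molecules, drawn from a public data set and recomputed alike, in each of which, as here, a carbon-hydrogen bond forms, a carbon-nitrogen bond forms, a carbon-hydrogen bond breaks and a carbon-nitrogen bond breaks. The sorting looks at the changing bonds and at which of them share an atom, at nothing beyond in the molecules; the members hold up to 9 non-hydrogen atoms.

One partner is propene. Its reacting carbon, C9, is the middle carbon of the three: it carries a methyl group, a double bond to the methylene end, and the hydrogen H9. The other partner is formylhydrazine, a chain of two nitrogens capped by a formyl group. N3 is the inner nitrogen: it carries one hydrogen of its own, the terminal amino group, and the formyl carbon C8. C8 has a double bond to oxygen and one hydrogen besides its link to N3. H9 has to leave C9, so C9-H9 breaks, and H9-C8 forms at the formyl carbon. N3 parts from C8, so N3-C8 breaks, and C9-N3 forms. At the saddle point the reacting atoms, C9, H9, C8 and N3, form a ring of four atoms. Two molecules come out. One is a hydrazine whose inner nitrogen N3 is now bonded to C9, in the place H9 held. The other is formaldehyde, in which C8 bears the former H9 as its second hydrogen.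

Counted from the separated molecules: electronic energies, gas phase, geometries from B3LYP-D3(BJ)/def2-SVP throughout. This step's barrier is 78.4 kcal/mol at B3LYP-D3(BJ)/def2-SVP and 83.7 kcal/mol at ωB97M-V/def2-TZVP: it moves by +5.3 kcal/mol. The class's own record, 60 steps computed alike: a median move of +6.6 kcal/mol, eight of ten from +4.9 kcal/mol to +11.8 kcal/mol: this step lies inside that span. The barrier at B3LYP-D3(BJ)/def2-SVP with the class's median added came within 5.2 kcal/mol of the barrier at ωB97M-V/def2-TZVP in eight of ten or more of these steps: allow for as much on a next step of the class. With nothing added this step's barriers at B3LYP-D3(BJ)/def2-SVP and at ωB97M-V/def2-TZVP lie 5.3 kcal/mol apart; adding the median gives 85.0 kcal/mol and leaves 1.3 kcal/mol: within the allowance. The 60 steps counted include this step.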